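`COC(=O)[C:7]1=[C:5](c2ccccn2)[O:6][C:8](=[O:1])[C:2]1=[O:10]`

Notes to self on this one. Two bonds have to break, O6-C8 and C8-C2, and the drawing has no new connection to make: both broken bonds sit on C8, and C8 walks off carrying O1. The reaction as drawn is `COC(=O)[C:7]1=[C:5](c2ccccn2)[O:6][C:8](=[O:1])[C:2]1=[O:10]>>COC(=O)[C:7]([C:5](c1ccccn1)=[O:6])=[C:2]=[O:10].[C-:8]#[O+:1]`. The step drawn here, read from left to right, is a loss of carbon monoxide from a furan-2,3-dione to an alpha-oxoketene.

Reading the left side: the reactant is a five-membered ring holding one ring oxygen. C5 carries the pyridine ring and C7 carries the ester group, with a double bond joining C5 and C7. O6 bridges C5 and C8. C8 and C2 are neighbouring ring carbonyl carbons, with O1 on C8 and O10 on C2.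

Reading the right side: the ring is gone. C7 now holds the ester group, the ketone carbon C5 and the ketene carbon C2, and the second product is the carbon monoxide made of C8 and O1. The pyridine ring hangs on C5 on both sides of the arrow, and the ester group stays on C7. On the right, O6-C5 rises to a double bond, C2-C7 rises to a double bond, C8-O1 rises to a triple bond, and C7-C5 drops to a single bond. That leaves sequence, position and cost to find out along the path.

Conventions for the rest of these notes: unless something else is named, an energy here is an electronic energy at B3LYP-D3(BJ)/def2-SVP in the gas phase, and a barrier is counted from the minimum at the reactant end of the path. Also, bond orders are Wiberg bond orders in the IAO basis and charges are IAO charges. The path runs in one stage.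

Do O6-C8 and C8-C2 change together, or one after the other? Along the path O6-C8 changes before C8-C2. Per bond, O6-C8 reaches half of its change at 24% of the stretch of the path in which the bonds change, and C8-C2 reaches half of its change at 42% of that stretch.

Where does the transition state lie? The transition state lies at 46% of that stretch. Judged by how far the bond changes have come at the transition state, 66% on average (under 40% early, over 60% late), the transition state is late; the per cent of the stretch says where it lies on the way, which is another measure.

Which of the two bonds on C8 has come further at that saddle point? At the transition state, O6-C8 is further along than C8-C2.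

How much energy does it take to reach that saddle point from the ring? The calculation gives a barrier of 28.0 kcal/mol in electronic energy above the minimum at the reactant end of the path at B3LYP-D3(BJ)/def2-SVP in the gas phase. Beside it stands a barrier of 27.1 kcal/mol in electronic energy above the minimum at the reactant end of the path at ωB97M-V/def2-TZVP//B3LYP-D3(BJ)/def2-SVP in the gas phase.

Look at C8 and the two atoms it is letting go, O6 and C2: in the calculation, at 51% of the stretch of the path in which the bonds change the electronic energy at B3LYP-D3(BJ)/def2-SVP in the gas phase is 27.8 kcal/mol above the minimum at the reactant end of the path, with O6-C8 at 2.12 Å (bond order 0.21), C8-C2 at 2.11 Å (0.32).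

O1 stays on C8 and O10 stays on C2 throughout, as drawn.

Then O6-C8 and C8-C2 again: at 99% of that stretch the energy is 21.6 kcal/mol, with O6-C8 at 2.51 Å (bond order 0.06), C8-C2 at 2.70 Å (0.04).

The point at 99% of that stretch is not the path's end: its energy stands 5.5 kcal/mol above the minimum at the product end of the path. The step comes with a 16.1 kcal/mol reaction energy in electronic energy between the minima at the two ends of the path at B3LYP-D3(BJ)/def2-SVP in the gas phase. This step's reaction energy is better taken from ωB97M-V/def2-TZVP, which on the same geometries gives +9.0 kcal/mol.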